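Question: for the addition of `[H]/N=[C:7](/C)[OH:6]` to `C[CH:3]=[CH2:9]` that gives `[H]/N=[C:7](/C)[C@@H:3](C)[CH2:9][OH:6]`, how high is the barrier, how long are the changing bonds at the saddle point, and where does the saddle point stand between the two sides?

The forecaster's first thought was that the four reacting atoms would be squeezed into a small ring at the transition state. It reasoned that orbital overlap in a ring of that size should be poor. It also reasoned that a strong carbon-oxygen bond would have to be given up to a large extent before the two new bonds could pay anything back. From these two points the forecaster concluded that the barrier should be large. The forecaster thought the substituents would help only a little: the imino nitrogen next to C7 could steady positive charge on that carbon as the oxygen departs, and the favourable product was expected to do little for the barrier. For the geometry, the forecaster expected the new carbon-carbon bond to be still long at the transition state, and it expected the breaking carbon-oxygen bond to be stretched beyond its normal length but not severed. With both of these bonds pictured as partial to about the same degree, the forecaster judged that the transition state would be central.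

Read off the drawn structures, the bookkeeping is as follows. In the reactants the hydroxyl oxygen O6 is bonded to the imine carbon C7, and C3 and C9 are the two carbons of the double bond of propene, C3 bearing the methyl group. In the product C7-C3 is a new bond, O6-C9 is a new bond, C7-O6 is lost, and C3-C9 drops to a single bond. The hydroxyl group keeps its hydrogen on both sides. The reacting atoms C7, O6, C9 and C3 form a ring of four atoms at the transition state.

Bond orders (Wiberg, IAO basis) and IAO charges are ours, at B3LYP-D3(BJ)/def2-SVP on the geometries of the RGD1 data set. The saddle point and the energies are that set's own: electronic energies at B3LYP-D3/TZVP in the gas phase, each side as the set optimised it, each molecule on its own. The set assigned the saddle point to this reaction with a trained classifier, and it reports no path followed from it at a DFT level.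

The geometry comes before the energies. For the new carbon-carbon bond the optimised saddle point has C7-C3 at 1.86 Å at the transition state, with a C7-C3 bond order of 0.55. On this distance, the forecast of 2.15 Å for C7-C3 is 0.29 Å longer than the calculated value. The bond that is given up appears as C7-O6 at 1.68 Å, with a C7-O6 bond order of 0.58. The forecast of 1.95 Å for C7-O6 is 0.27 Å longer than the calculated value. The fourth side of the ring is the new bond to oxygen: C7-O6 at the transition state, 1.68 Å, is shorter than O6-C9, 1.92 Å, and the bond order of O6-C9 at the transition state, 0.43, is smaller than that of C7-C3, 0.55. The former double bond of propene shows a C3-C9 bond order of 1.29 at the transition state.

Next comes the share of its change that each bond has made. In the calculation C7-C3 has made 56% of its change in bond order, and C7-O6 has made 44% of its change in bond order. For the two bonds at oxygen, C7-O6 and O6-C9 are about equally far along at the transition state. Over the ring as a whole, on average the three forming and breaking bonds stand at 48% of their change in bond order at the transition state, and the bond orders yield a synchronicity of 0.92 at the transition state. As to where the saddle point stands: the blind forecast that the transition state would be central holds: the saddle point is central.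

The energies complete the answer. The two sides differ by a reaction energy of -5.0 kcal/mol. The way back has a reverse barrier of 71.3 kcal/mol above the product. In the forward direction the data set's energies give a barrier above the separate reactants that comes to 66.3 kcal/mol. Against that figure, the blind forecast of 56.0 kcal/mol for the barrier lies 10.3 kcal/mol under the calculated value.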